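Notes to self on the fragmentation `C=[C:3]([C:2](=O)O)[C:9](=C)[NH2:7]>>O=[C:2](O)[NH2:7].C=[C:3]=[C:9]=C`. What the forecaster could see: the drawn structures, the list of bonds that change, the method and the medium. What it could not see: any energy, any length, any bond order from the calculation.

Structures, for my own orientation. The reactant `C=[C:9]([NH2:7])[C:3](=C)[C:2](=O)O` carries the carboxylic acid group on C3 and the amino group on C9, and these two carbons are joined to each other. Each of them also bears a methylene end. On the way to `[NH2:7][C:2](=O)O` and `C=[C:3]=[C:9]=C`, C2-N7 forms, C2-C3 breaks and C9-N7 breaks. The carboxyl carbon therefore moves from carbon to nitrogen, and the nitrogen leaves its carbon. The reacting atoms C2, C3, C9 and N7 make a ring of four atoms at the saddle point.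

Now the forecast, in short. The forecaster reasoned that a ring this small would be costly, since the orbitals could not align well for a shift of this kind. It thought the starting diene should be stabilised by delocalisation. It reasoned that the cumulene product would be a poor bonding arrangement, and that the step should therefore cost energy overall. From the ring and the costly product the forecaster expected a barrier above what pericyclic reactions usually show. The forecaster inferred that a step costing energy should have a late transition state, one that would look like the products. On the lengths, the forecaster expected C2-C3 to be stretched a good deal. It expected C9-N7 to be stretched less, since the nitrogen should keep hold of C9 while the carboxyl carbon would finish its transfer.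

On to the calculation, geometry to begin with. The carbon-carbon bond to the carboxyl group starts from a C2-C3 distance of 1.50 Å at the reactant end of the path. At the saddle point the optimised structure has a C2-C3 distance of 1.84 Å at the transition state. The forecast of 2.05 Å for C2-C3 came out 0.21 Å too long.

Next the bond that lets the nitrogen go. Its starting value is a C9-N7 distance of 1.39 Å at the reactant end of the path, and the saddle point shows a C9-N7 distance of 2.11 Å at the transition state. For this length, the forecast of 1.75 Å for C9-N7 came out 0.36 Å too short.

The new bond is worth a line too, though it carries no verdict: the structure has a C2-N7 distance of 1.51 Å, against a C2-N7 distance of 1.36 Å at the product end of the path.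

How far along is each bond? A convention is needed here: by bond order is meant the Wiberg bond order in the IAO basis, by charge the IAO charge, at B3LYP-D3(BJ)/def2-SVP. In that measure C2-N7 has made 72% of its change in bond order at the transition state, and C9-N7 has made 71% of its change in bond order. For the carbon-carbon bond, C2-C3 has made 50% of its change in bond order. Side by side, the bond order of C9-N7 at the transition state, 0.33, is smaller than that of C2-C3, 0.49. Over the set, the three forming and breaking bonds have made 64% of their change in bond order on average at the transition state. As to where the saddle point lies, the blind forecast that the transition state would be late holds: this is a late transition state.

Two further notes on the course of the path. The path has a single stage. As for sequence, along the path C2-N7 changes before C2-C3.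

Charges, reactant next to saddle point, just for C3: a charge of -0.06 e on C3 at the reactant end of the path, then a charge of -0.12 e on C3 at the transition state.

Energies come at the end of these notes. Convention: unless something else is named, an energy here is an electronic energy at M06-2X/def2-TZVP on geometries from B3LYP-D3(BJ)/def2-SVP in the gas phase, and a barrier is counted from the minimum at the reactant end of the path. The products' side gives a reaction energy in electronic energy between the minima at the two ends of the path at M06-2X/def2-TZVP//B3LYP-D3(BJ)/def2-SVP in the gas phase that comes to 28.4 kcal/mol. The climb to the four-atom ring is a barrier in electronic energy above the minimum at the reactant end of the path at M06-2X/def2-TZVP//B3LYP-D3(BJ)/def2-SVP in the gas phase that comes to 91.7 kcal/mol. The blind forecast of 65.0 kcal/mol for the barrier in electronic energy above the minimum at the reactant end of the path at M06-2X/def2-TZVP//B3LYP-D3(BJ)/def2-SVP in the gas phase came out 26.7 kcal/mol too low.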